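Bonds to make and break, by label, in this one: `COC(=O)[N-:1][N+:4](C)=[CH2:8].N#CC[CH:3]=[CH2:9]>>COC(=O)[N:1]1[N:4](C)[CH2:8][C@@H:3](CC#N)[CH2:9]1`. The step drawn here, read from left to right, is a 1,3-dipolar cycloaddition of an azomethine imine to an alkene.

The two bonds to make are C8-C3 and N1-C9, and nothing breaks outright. C8-N4 drops to a single bond, and C3-C9 drops to a single bond.

Now the partners. The azomethine imine `[CH2:8]=[N+:4](C)[N-:1]C(=O)OC` offers a chain of three atoms: N1, N4 and C8. N1 carries the formal negative charge and one substituent, the methoxycarbonyl group. N4 carries the formal positive charge and a methyl group, is singly bonded to N1 and doubly bonded to C8. C8 is a bare methylene end with two hydrogens. The two formal charges cancel, so the molecule is neutral overall.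

The alkene `[CH2:9]=[CH:3]CC#N` has one substituent. C9 is its methylene end, with two hydrogens. C3 has one hydrogen and the cyanomethyl group, a methylene link that carries the cyano group.

So the two ends of the three-atom chain, N1 and C8, each bond to one alkene carbon: N1 to C9, C8 to C3. N4, the middle atom, gets no new bond. The pairing as drawn puts the substituted alkene carbon on the carbon end of the chain and the unsubstituted one on the nitrogen end.

The product `COC(=O)[N:1]1[CH2:9][C@H:3](CC#N)[CH2:8][N:4]1C` has one new five-membered ring, running N1, N4, C8, C3, C9, with the two nitrogens adjacent and the formal charges gone. N1 bears the methoxycarbonyl group, N4 the methyl group, and C8 and C9 are ring methylenes. C3 bears the cyanomethyl group and is now a stereocentre, drawn with one defined configuration.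

Both barriers are electronic energies in the gas phase, counted from the complex of the two partners, on geometries from B3LYP-D3(BJ)/def2-SVP. The barriers here count from the complex to which the two molecules first bind: at B3LYP-D3(BJ)/def2-SVP it lies 8.7 kcal/mol below them, and from them the barrier would read -0.2 kcal/mol, a negative number. One caution: in a basis of this size each partner borrows the other's basis functions once the two are close, which lowers the complex and the transition state by a few kcal/mol against the separated molecules (basis-set superposition). This step's barrier is 8.5 kcal/mol at B3LYP-D3(BJ)/def2-SVP and 11.4 kcal/mol at B3LYP-D3(BJ)/def2-TZVP: it moves by +2.9 kcal/mol. The class's own record, 133 steps computed alike: a median move of +2.3 kcal/mol, eight of ten from +1.6 kcal/mol to +2.9 kcal/mol: this step lies at the upper edge of that span. In eight of ten or more of these steps the class's median, added to the barrier at B3LYP-D3(BJ)/def2-SVP, gave the barrier at B3LYP-D3(BJ)/def2-TZVP to within 0.7 kcal/mol: on a next step of the class computed alike allow for that much. For this step too the sum came within the allowance: 10.8 kcal/mol, 0.6 kcal/mol from its barrier at B3LYP-D3(BJ)/def2-TZVP; without the median added the miss is 2.9 kcal/mol; this step is one of the 133 steps counted.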